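The forecaster saw the two drawn structures, the list of bonds that change, and the method; it saw no energy, no length and no bond order. The reactant `C[C@H:8]([C:7](N)=O)[C:1](=[O:3])O` carries on C8 a methyl group, a carboxylic acid group built on C1, and a primary amide group built on C7. In the product `C/[CH:8]=[C:1](/O)[O:3][C:7](N)=O` the amide carbon C7 sits on O3, the oxygen that was the carbonyl oxygen of the acid. The labelled equation is `C[C@@H:8]([C:1](O)=[O:3])[C:7](N)=O>>C/[CH:8]=[C:1](/O)[O:3][C:7](N)=O`. Read off the drawings, C7-O3 forms and C8-C7 breaks. In the same step C8-C1 rises to a double bond, and C1-O3 drops to a single bond. The reacting atoms C8, C1, O3 and C7 close a ring of four atoms at the transition state.

The forecaster pictured a shift of the amide carbon from carbon to oxygen through this small ring. It reasoned that the orbitals of the breaking and the forming bond could not overlap well in such an arrangement, so that the barrier should lie above those of additions or proton transfers. The forecaster thought that the pairing of C7 with O3 would help somewhat, and that the methyl group on C8 would support the developing double bond slightly. It reasoned that nothing in the molecule would spread charge over the ring. The forecaster argued that giving up the acid carbonyl for an enol should cost energy, so that the saddle point should lie toward the product. The bond from C8 to C7 was expected to be considerably stretched there, and the contact of C7 with O3 was expected to be fairly short but above an ester length.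

The geometry comes up for inspection next. In the optimised reactant minimum the bond that must open is C8-C7 measuring 1.54 Å at the reactant end of the path. The saddle point, identified by a single imaginary frequency of 702i cm-1, shows C8-C7 measuring 2.21 Å at the transition state. The forecast of 2.05 Å for C8-C7 is 0.16 Å shorter than the calculated value. For the new contact the same structure has C7-O3 measuring 1.81 Å, against C7-O3 measuring 1.35 Å at the product end of the path. On this distance, the blind forecast of 1.90 Å for C7-O3 at the transition state is 0.09 Å longer than the calculated value and counts as a hit.

The height of the saddle point is the next question, and it needs a convention: what follows is electronic energy at B3LYP-D3(BJ)/def2-SVP in the gas phase wherever nothing else is named, with each barrier counted from the minimum at the reactant end of the path. The calculation finds a barrier in electronic energy above the minimum at the reactant end of the path at B3LYP-D3(BJ)/def2-SVP in the gas phase that comes to 74.4 kcal/mol. The blind forecast of 52.0 kcal/mol for the barrier in electronic energy above the minimum at the reactant end of the path at B3LYP-D3(BJ)/def2-SVP in the gas phase lies 22.4 kcal/mol under the calculated value. The two minima are separated by a 21.1 kcal/mol reaction energy in electronic energy between the minima at the two ends of the path at B3LYP-D3(BJ)/def2-SVP in the gas phase.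

What remains is the position of the saddle point between its two ends, and this is counted in bond orders; charges are IAO charges and bond orders are Wiberg bond orders in the IAO basis. The analysis shows C7-O3 with a bond order of 0.40 at the transition state and C8-C7 with a bond order of 0.30. Within the ring, the two bonds that only change order appear as C8-C1 with a bond order of 1.29 and C1-O3 with a bond order of 1.26. Set against the product values, C7-O3 has covered 38% of the way to its product bond order, and C8-C7 has covered 69% of the way to its product bond order. For the pair, the two forming and breaking bonds have made 54% of their change in bond order on average. As to where the saddle point lies, the blind forecast that the transition state would be late does not hold: this is a central transition state.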